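At the reactant end of the path, before any bond has started to change, the two partners of the reaction `N#CC[C:6]#[N+:5][S-:4].CO[C@@H](C)[CH:3]=[O:1]>>CO[C@@H](C)[C@@H:3]1[S:4][N:5]=[C:6](CC#N)[O:1]1` still have the structures drawn on its left side. The step drawn here, read from left to right, is a 1,3-dipolar cycloaddition of a nitrile sulfide to a carbonyl group.

One molecule is `N#CC[C:6]#[N+:5][S-:4]`, a nitrile sulfide. Its reacting chain runs through three atoms, S4, N5 and C6. S4 carries a formal negative charge, N5 carries a formal positive charge, and N5 is joined to C6 by a triple bond. C6 bears a single substituent, a methylene group, and that methylene group bears a cyano group. The carbon-nitrogen triple bond of the cyano group is drawn unchanged on both sides of the reaction.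

The other molecule is `CO[C@@H](C)[CH:3]=[O:1]`, an aldehyde. Its carbonyl group consists of C3 joined to O1 by a double bond. C3 bears one hydrogen, and its remaining neighbour is a stereogenic carbon that carries a methoxy group, a methyl group and a hydrogen. That carbon stands next to a reacting atom, yet none of its own bonds changes, and its configuration is drawn the same on both sides.

Two bonds form in this step. C6-O1 is a new bond between the substituted carbon of the nitrile sulfide and the carbonyl oxygen. S4-C3 is a new bond between the sulfur and the carbonyl carbon. No bond breaks as drawn. O1-C3 drops to a single bond. C6-N5 is drawn as a triple bond on the left and as a double bond on the right. The link between S4 and N5 is drawn single on both sides, and the formal charges on these two atoms are absent from the product.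

The product is `CO[C@@H](C)[C@@H:3]1[S:4][N:5]=[C:6](CC#N)[O:1]1`. Its drawn structure contains a five-membered ring. Going round that ring from C3, the atoms are S4, N5, C6 and O1, and O1 is joined back to C3. C6 keeps the methylene group with its cyano group. C3 now bears four different neighbours: hydrogen, O1, S4 and the carbon with the methoxy and methyl groups. It is drawn as a second stereogenic centre with a defined configuration.

Energies are electronic, at B3LYP-D3(BJ)/def2-SVP in the gas phase, counted from the complex of the two partners; how far a bond has come means the share made of its change in Wiberg bond order between the path's two ends. 7.8 kcal/mol up to the saddle point, -29.7 kcal/mol from end to end of the path. At the saddle point C6-O1 measures 2.02 Å (bond order 0.26) and S4-C3 measures 2.53 Å (bond order 0.37). At the saddle point the two forming bonds have come 31% of their way on the mean; its class, 56 steps computed alike, has a median of 32%, with eight of ten from 29% to 34%: this step lies inside that span. Of these steps the half with a reaction energy of -23.5 kcal/mol or under has its saddle points at a median of 31%, the other half at 32%: within a point of each other: in this class the two halves do not part; this step is of the more downhill half. Three classes computed alike, in the order of their median reaction energies, each with that median and with the median of how far the bonds have come at its saddle points: 249 steps of the kind a 1,3-dipolar cycloaddition of a diazo compound to an alkyne: -44.3 kcal/mol, 26%; this step's own class, 56 steps: -23.5 kcal/mol, 32%; 90 steps of the kind a 1,3-shift of a silyl group from nitrogen to oxygen: +4.7 kcal/mol, 50%. Eight of ten or more of the steps of this step's class keep within 3 points of its median; allow for as much on a next step of the class. For steps much like this one the more reliable ωB97M-V/def2-TZVP puts the reaction energy about 10 kcal/mol lower than B3LYP-D3(BJ)/def2-SVP does, which would make it about -40 kcal/mol for this step. At ωB97M-V/def2-TZVP the median reaction energy for this step's class would be about -36 kcal/mol in place of -23.5 kcal/mol.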